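`CCC/[N:5]=[CH:1]/[C:7](C(=O)OC)=[N+:4]=[N-:6]`

A propyl group sits on N5 and a methyl ester on C7 in the step `CCC/[N:5]=[CH:1]/[C:7](C(=O)OC)=[N+:4]=[N-:6]>>CCC[n:5]1[cH:1][c:7](C(=O)OC)[n:4][n:6]1`. C1, between these two atoms, carries one hydrogen.

The step drawn here, read from left to right, is a ring closure of an alpha-diazoimine to a 1,2,3-triazole.

What is the molecule on the left? It is an open chain. N5 is the imine nitrogen, joined by a double bond to C1, and C1 is joined by a single bond to C7. C7 is the diazo carbon. It bears N4, which has the formal positive charge, and N4 bears N6, the end nitrogen, which has the formal negative charge.

What is the molecule on the right? It is a five-membered ring of two carbons and three nitrogens, and the three nitrogens stand side by side. No atom in it has a formal charge.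

Which bonds are new, and which are gone? N5-N6 is the one new bond, and it closes the ring. The drawing has no bond that is lost.

What does each end of the new bond carry? On the right, N5 has three neighbours: the propyl carbon, C1 and N6. N6 has two neighbours, N5 and N4, and no substituent.

What becomes of the imine double bond? With the ring written in alternating bonds, N5-C1 drops to a single bond, C1-C7 rises to a double bond and C7-N4 drops to a single bond.

Both levels are run on one set of geometries, from B3LYP-D3(BJ)/def2-SVP; all energies are electronic energies in the gas phase; reaction energies are differences between the reactant and the product, each at its lowest located minimum.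

At M06-2X/def2-TZVP this step's reaction energy is -20.1 kcal/mol; at ωB97M-V/def2-TZVP it is -22.4 kcal/mol: a shift of -2.3 kcal/mol.

Among the 92 steps counted for this class, the shift has a median of -2.4 kcal/mol, eight of ten from -2.9 kcal/mol to -1.8 kcal/mol; this step, one of those counted, lies inside that span.

On a further step of the class, the class's rule gives its reaction energy at ωB97M-V/def2-TZVP as the one at M06-2X/def2-TZVP less 2.4 kcal/mol; the margin is 0.6 kcal/mol, as far as that span reaches from the median; that margin is on the change of level alone.

Worked on this step, -20.1 kcal/mol less 2.4 kcal/mol makes -22.5 kcal/mol; the calculation at ωB97M-V/def2-TZVP has -22.4 kcal/mol; the difference, 0.1 kcal/mol, is inside the margin.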